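`C=[CH:1][C:4](=[O:2])[N:9](C)C`

On the carbonyl carbon C4 of this amide sit two groups: a vinyl group, bonded through C1, and a dimethylamino group, bonded through N9; the reaction as drawn is `C=[CH:1][C:4](=[O:2])[N:9](C)C>>[O+:2]#[C-:4].C=[CH:1][N:9](C)C`. In this step, as in every member of its class, a carbon-nitrogen bond forms, a carbon-carbon bond breaks, a carbon-nitrogen bond breaks and a carbon-oxygen double bond becomes a triple bond; the members are steps that start from one molecule, all from a public data set and recomputed here. The class takes in which changing bonds share an atom and leaves out all else in a structure; in size the members go up to 10 non-hydrogen atoms.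

The reactant is the dimethylamide of acrylic acid, one open-chain molecule. C1 bears one hydrogen and a double bond to a methylene end. N9 bears two methyl groups. O2 is bonded to C4 alone. The three atoms C1, C4 and N9 carry the whole exchange of single bonds: C4-C1 and N9-C4 break, and the new bond N9-C1 forms between the two atoms that were each attached to C4. At the saddle point, C1, C4 and N9 form a three-membered ring, and O2 lies outside it. Two molecules come out of the one. The first is carbon monoxide, made of C4 and O2, drawn with a triple bond, a negative formal charge on C4 and a positive one on O2. The second is dimethylvinylamine, an enamine, in which C1 now bears the nitrogen N9.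

The geometries come from B3LYP-D3(BJ)/def2-SVP; the barriers, electronic energies in the gas phase, count from the minimum at the reactant end of the path. This step's barrier reads 88.4 kcal/mol at B3LYP-D3(BJ)/def2-SVP and 90.4 kcal/mol at ωB97M-V/def2-TZVP, a move by +2.0 kcal/mol. Over 61 steps of the class, computed alike, that change has a median of 0.0 kcal/mol; its middle eight tenths run from -2.5 kcal/mol to +2.6 kcal/mol: this step lies inside that span. A small median move, 0.0 kcal/mol: the allowance is what to mind; for a next step of this class computed alike, add the class's median to its barrier at B3LYP-D3(BJ)/def2-SVP and allow 2.6 kcal/mol either way for the barrier at ωB97M-V/def2-TZVP: the sum lay that near in eight of ten or more of the steps counted. 2.0 kcal/mol is this step's miss with nothing added, 2.0 kcal/mol its miss with the median added (88.4 kcal/mol gives 88.4 kcal/mol, against 90.4 kcal/mol at ωB97M-V/def2-TZVP); the second is within the allowance. This step is itself among the 61 steps counted.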